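Which bonds change as this aryl iodide meets a copper complex? `c1cc[c:2]([I:1])c(-c2ccn3ncnc3n2)c1.[Cu:4]<-1([N:3]2CCCC2=O)<-[n]2ccccc2-c2[n]1cccc2>>[Cu:4]<-1([I:1])([N:3]2C(=O)CCC2)(<-[n]2c(-c3cccc[n]13)cccc2)[c:2]1ccccc1-c1nc2ncnn2cc1`. In the drawing Cu4-C2 and Cu4-I1 form, and C2-I1 breaks. As drawn, the step is an oxidative addition of an aryl halide to a neutral copper complex. In the drawing an arrow marks a bond for which the ligand gives both electrons. Both geometries and energies rest on a neural network potential named OrbMol v2. What sits on the metal at the outset? In the starting complex Cu4 holds bipyridine and a deprotonated pyrrolidinone. The pyrrolidinone ring is bonded to Cu4 through N3, and the aryl ring carries I1 on C2 and a triazolopyrimidine group on the neighbouring carbon. At the start the two molecules form one complex. At the start the aryl halide lies beside the complex and is not bound to Cu4, so the barrier holds its whole approach. The complex was taken as a singlet throughout.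

The forecaster had the drawing, the kind of step, the method and a note on the starting form, but no number. The forecaster took the deprotonated pyrrolidinone as the main electron push, the group that lifted the filled metal orbitals and made the copper nucleophilic enough to attack the carbon-iodine antibonding orbital. The forecaster judged that bipyridine, a neutral chelate, gave the metal moderate electron density and some back-acceptance. The forecaster still judged the climb to the oxidised metal costly, the d shell being tightly held, and placed the crowded product, with its weak Cu4-I1 bond, uphill of the start. It reasoned that contact between the partners had to be partly given up as the chelate bent to open a site, and that this added to the barrier. The electron-poor triazolopyrimidine group was thought to help a little by pulling down the antibonding orbital at C2-I1, while its bulk beside C2 worked against that help, leaving a slight net gain. The saddle point was pictured as a fairly late three-centre arrangement, with Cu4-C2 almost formed and C2-I1 well stretched, standing far above a shallow product.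

What did the calculation find? OrbMol v2 aims to copy ωB97M-V/def2-TZVPD; a small network taught at this level on like steps corrected its electronic energies. Zero-point energy is left out of the electronic energies. Barriers are counted from the starting form, in gas-phase electronic energy. This step carries a barrier of 19.5 kcal/mol. Only one starting arrangement and conformer of the partners was followed. Counted from the start, the final form is 13.8 kcal/mol higher. That leaves 5.7 kcal/mol for the reverse step.

What happens to the atoms around the metal? At the top C2-I1 reads 2.41 Å; it is 2.09 Å at the outset and 3.11 Å at the finish. Cu4-C2 moves from 2.06 Å at the top to 1.91 Å at the finish. At the top Cu4-I1 is 2.56 Å, at the finish 2.53 Å. At the top Cu4-N3 is 1.97 Å, at the finish 1.90 Å. The angle C2-Cu4-I1 moves from 62° at the top to 88° at the finish, and the angle N3-Cu4-C2 moves from 89° at the top to 83° at the finish.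

How did the forecast fare? On the barrier the forecaster gave 27.0 kcal/mol, which is 7.5 kcal/mol too high. The guess of 12.0 kcal/mol for end minus start turned out 1.8 kcal/mol too low. The guess of 2.00 Å for Cu4-C2 in the transition state turned out 0.06 Å too short. The guess of 2.45 Å for C2-I1 at the saddle came out 0.04 Å too long. Copper holds one nitrogen of the chelating ligand only loosely at the end of this step.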